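Here is the reaction on our board: `CC(=O)[N-:3][N+:9](C)=[CH2:4].C/[CH:1]=[CH:5]/C=O>>CC(=O)[N:3]1[N:9](C)[CH2:4][C@H:1](C)[C@H:5]1C=O`. Of the two new ring bonds, the carbon-carbon bond from the methylene end of the ylide to the methyl-bearing alkene carbon, and the nitrogen-carbon bond from the amide nitrogen to the alkene carbon beside the aldehyde group, which has come furthest at the transition state? One partner, `CC(=O)[N-:3][N+:9](C)=[CH2:4]`, is an acetyl-substituted azomethine imine; the other, `C/[CH:1]=[CH:5]/C=O`, is an enal with a methyl group on its alkene. Two bonds form, C4-C1 and N3-C5, and they close the five-membered ring of `CC(=O)[N:3]1[N:9](C)[CH2:4][C@H:1](C)[C@H:5]1C=O`. For the two partners, the reactant end of the path is one complex in which the two partners lie side by side.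

Reactant end of the path, transition state, product end: in that order, the Wiberg orders (IAO basis, at B3LYP-D3(BJ)/def2-SVP) of the bonds that change: C4-C1 0.01, 0.48, 0.98; N3-C5 0.00, 0.15, 0.96; C4-N9 1.63, 1.30, 1.00; C1-C5 1.79, 1.41, 0.97. C4 is the methylene carbon of the ylide and C1 the alkene carbon with the methyl group, while N3 bears the acetyl group and C5 the aldehyde group; among the bonds that form or break the one furthest along at the transition state is C4-C1, which forms, at 49% of its change in bond order; the one least far along is N3-C5, which forms, at 16%. A synchronicity of 1 would mean that the bonds that form or break (C4-C1 and N3-C5) have all gone through the same share of their change in bond order at the transition state; it is 0.49, and the bonds that only change their order are not counted in it.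

The IAO charges on the labelled atoms, at B3LYP-D3(BJ)/def2-SVP, in e, again at the reactant end of the path, the transition state and the product end: C4 -0.19, -0.19, -0.14; N9 0.17, 0.11, -0.14; N3 -0.40, -0.28, -0.13; C1 -0.03, -0.09, -0.11; C5 -0.22, -0.19, -0.07. N3 is the nitrogen that sits between the acetyl carbonyl carbon and the methyl-bearing nitrogen of the ylide, and among the labelled atoms N3 has become more positive by 0.12 e on the way to the transition state, more than any other. Most of the shift in charge on the labelled atoms comes after the transition state. For this endo, s-cis approach of the enal to the ylide, the calculation gives a 6.4 kcal/mol barrier in electronic energy above the separated molecules at ωB97M-V/def2-TZVP//B3LYP-D3(BJ)/def2-SVP in the gas phase.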